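`Cl[C:10]([CH:3]=[C:6]=[O:5])=[O:4].FC(F)(F)[C:8]#[CH:1]>>FC(F)(F)[c:8]1[c:6](=[O:5])[cH:3][c:10](Cl)[o:4][cH:1]1`

`Cl[C:10]([CH:3]=[C:6]=[O:5])=[O:4].C[Si](C)(C)[C:8]#[CH:1]>>C[Si](C)(C)[c:8]1[c:6](=[O:5])[cH:3][c:10](Cl)[o:4][cH:1]1`

One class holds both reactions shown: taken from left to right as drawn, either one is a [4+2] cycloaddition of an alpha-oxoketene with an alkyne to a 4H-pyran-4-one.

The trifluoromethyl member and the trimethylsilyl member have the same alpha-oxoketene on the left-hand side, in which C3 links the ketene carbon C6, double-bonded to O5, to the chlorine-bearing carbon C10, double-bonded to O4. Beside it stands a terminal alkyne, with a triple bond between C8 and C1, which carries hydrogen. The right-hand side of each reaction is a single molecule with a six-membered ring. Its ring atoms, in sequence, are O4, C1, C8, C6, C3 and C10, with O5 outside the ring on C6. Two bonds are new on the right-hand side: O4-C1 forms and C6-C8 forms. No pair of atoms loses its bond altogether; in the drawing, O4-C10 drops to a single bond, C3-C6 drops to a single bond, C1-C8 drops from triple to double, and C10-C3 rises to a double bond. The one group that is changed stands on C8: a trifluoromethyl group in the trifluoromethyl member, a trimethylsilyl group in the trimethylsilyl member. On the left-hand side it is attached to the alkyne carbon C8 and on the right-hand side to the ring carbon C8, so it sits directly on an atom whose bonds change.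

Both reaction energies are defined alike: the difference between the separate, relaxed molecules of the two sides, with the left-hand side subtracted; reaction energies are ranked with their signs, the more negative being the lower, and not ranked at 1.0 kcal/mol or less apart; the four reaction energies are computed at B3LYP-D3(BJ)/def2-SVP for the gas phase; neither kind of energy has structures of its own: structures and harmonic frequencies are those of B3LYP-D3(BJ)/def2-SVP; in the free energies the temperature is 298.15 K and each molecule is an ideal gas at 1 atm; two molecules end as one in both reactions: translation and rotation are given up for vibration, a loss of entropy that the free energy counts and the electronic energy does not.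

The trifluoromethyl member's reaction energy in electronic energy amounts to -54.7 kcal/mol, the trimethylsilyl member's to -48.2 kcal/mol; the difference comes to 6.5 kcal/mol, and the lower value belongs to the trifluoromethyl member.

The reaction energies in free energy are -36.0 kcal/mol (the trifluoromethyl member) and -29.4 kcal/mol (the trimethylsilyl member); the two differ by 6.6 kcal/mol, with the trifluoromethyl member the lower.

Subtracting the trifluoromethyl member's reaction energy from the trimethylsilyl member's gives the energy of a formal exchange: the trimethylsilyl member's reaction forwards, the trifluoromethyl member's backwards.

The trifluoromethyl member's reaction energy shifts by +18.7 kcal/mol between electronic energy and free energy; the trimethylsilyl member's shifts by +18.8 kcal/mol; the difference reads +6.5 kcal/mol in electronic energy and +6.6 kcal/mol in free energy and so changes by 0.1 kcal/mol.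

Within the class (333 counted pairs from 229 reactions), one reaction energy shifts by 18.8 kcal/mol and a pair's difference by 0.5 kcal/mol (median sizes); in eight pairs out of ten the difference changes by 1.1 kcal/mol at most; ranking is possible in electronic energy for 217 pairs: in free energy the ranking comes out the same in 201, opposite in none, too close to call in 16; that count includes this pair.

Given a further pair from this class, take the difference as it stands in electronic energy and use that value in free energy: eight pairs out of ten stay within 1.1 kcal/mol; in 201 of the 217 ranked pairs the lower member stays the same; the 0.5 kcal/mol of a difference compares with 18.8 kcal/mol for a reaction energy on its own: at least double; the counts compare one setting with the other and give no verdict on the harmonic treatment.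

Carried over unchanged, this pair's difference would be off by 0.1 kcal/mol, within the 1.1 kcal/mol allowed; and the trifluoromethyl member keeps the lower reaction energy from electronic energy to free energy.

How often such an estimate holds was counted on some computed cases of the class; for further cases it may hold less often.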